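Four bonds have to be made or broken in `O=[c:5]1[o:6][n:7][c:2](-[c:8]2ccco2)[o:9]1>>O=[C:5]=[O:6].c1co[c:8]([N:7]=[C:2]=[O:9])c1`: C8-N7 forms, and C8-C2, N7-O6 and C5-O9 break. The reactant is a five-membered ring of C5, O6, N7, C2 and O9. C5 is a carbonyl carbon that bears an exocyclic oxygen and is joined to both ring oxygens, O6 and O9. N7 sits between O6 and C2, with a carbon-nitrogen double bond to C2, and C2 carries the furan ring through C8, the furan carbon next to the furan oxygen.

Breaking C5-O9 and N7-O6 opens the ring at two places and sets free a unit of three atoms. In that unit O6-C5 rises to a double bond, so O6, C5 and the exocyclic oxygen leave as carbon dioxide, `O=C=O`. What remains is N7, C2, O9 and the furan ring. O9 stays on C2, and C2-O9 rises to a double bond. The furan ring changes its point of attachment: C8-C2 breaks and C8-N7 forms, so the group shifts between the two neighbouring atoms C2 and N7, and C8 keeps its place in the furan ring. Reading along the chain, C8 stands on N7, N7 is double-bonded to C2, and C2 is double-bonded to O9, which gives the isocyanate `O=C=Nc1ccco1`.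

The neighbours can be counted as a check. N7 begins with two, O6 and C2, and ends with two, C8 and C2. C2 begins with three, N7, O9 and C8, and ends with two, N7 and O9. C5 begins with three and ends with two, O6 and the exocyclic oxygen. No atom is gained or lost. The calculation places all of these changes in the same step, with one saddle point between the minima on its two sides. How high does that saddle point stand?

Each number in a solvent rests on single points at the gas-phase geometries, in electronic energy at B3LYP-D3(BJ)/def2-SVP, and is set against the gas phase; the barrier is counted from the minimum at the reactant end of the path; up to 0.5 kcal/mol counts as about the same. In the calculation, the step has a barrier of 39.7 kcal/mol in the gas phase. In acetonitrile the conductor-like model lowers the barrier by 0.7 kcal/mol and SMD lowers it by 0.9 kcal/mol. In toluene the conductor-like model lowers the barrier by 0.3 kcal/mol and SMD lowers it by 0.4 kcal/mol: both count as about the same as in the gas phase. Acetonitrile and toluene leave the barrier about where the other does, 0.4 kcal/mol apart, both in the conductor-like model. Charges are IAO charges. The labelled atoms are the ring atoms C5, O6, N7, C2 and O9 as drawn and the furan carbon C8; at them C8-N7 forms, C8-C2, N7-O6 and C5-O9 break, and C2-O9 and O6-C5 each rise to a double bond. The labelled atoms bear 0.41 e more charge, whatever its sign, at the transition state than at the reactant end of the path. Take 100 steps computed alike whose labelled atoms bear over 0.10 e more charge, signs aside, at the transition state: acetonitrile in the conductor-like model lowers the barrier in 64 of them, leaves it about the same in 20 and raises it in 16; this step is among the 64 with the lower barrier; in SMD acetonitrile lowers this step's barrier.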